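`FC(F)(F)/[CH:1]=[CH:6]/[CH:8]=[O:5].C1C[CH:7]=[CH:3]1`

I look at the groups around the reacting atoms. C1 carries a trifluoromethyl group. C6 links C1 to C8, and C8 is double-bonded to O5. C3 and C7 are joined by the double bond of a four-membered ring. Here is the step as drawn: `FC(F)(F)/[CH:1]=[CH:6]/[CH:8]=[O:5].C1C[CH:7]=[CH:3]1>>FC(F)(F)[C@@H:1]1[CH:6]=[CH:8][O:5][C@H:7]2CC[C@@H:3]12`.

As drawn, from left to right, this step is a hetero-Diels-Alder reaction of a heterodiene with an alkene.

I read the bonds. C1-C3 forms and O5-C7 forms, so a ring of six atoms closes. C6-C8 rises to a double bond. C1-C6, C8-O5 and C3-C7 each drop to a single bond. The transition state is exo.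

The forecaster reasoned that the trifluoromethyl group would lower the unoccupied orbital of the four-atom partner. It thought the ring double bond would bend toward the new bonds at small cost. It expected a price for bringing the chain into the right conformation. The forecaster argued that a new carbon-oxygen bond would reward less than a carbon-carbon bond. The forecaster concluded that the barrier would come from that balance.

For the overall energy, two pi bonds becoming two sigma bonds should release a lot. The forecaster thought the carbon-oxygen bond would trim that gain. It expected the four-membered ring to give only small relief. The forecaster judged that the step would run clearly downhill without being extreme.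

Now I need an energy. Here the level is ωB97M-V/def2-TZVP//B3LYP-D3(BJ)/def2-SVP in the gas phase, energies are told in electronic energy and a barrier is measured from the separated molecules, save where something else is named. The calculation gives a 19.6 kcal/mol barrier at ωB97M-V/def2-TZVP//B3LYP-D3(BJ)/def2-SVP in the gas phase, in electronic energy, above the separated molecules. The blind forecast of 21.0 kcal/mol for the barrier in electronic energy above the separated molecules at ωB97M-V/def2-TZVP//B3LYP-D3(BJ)/def2-SVP in the gas phase lies 1.4 kcal/mol over the calculated value and counts as a hit.

I move through the kinds of energy. Zero-point energy comes next, and I write down a 21.3 kcal/mol barrier at ωB97M-V/def2-TZVP//B3LYP-D3(BJ)/def2-SVP in the gas phase, in electronic energy with zero-point energy, above the separated molecules. Enthalpy brings a 20.4 kcal/mol barrier at ωB97M-V/def2-TZVP//B3LYP-D3(BJ)/def2-SVP in the gas phase, in enthalpy, above the separated molecules. Free energy brings a 34.3 kcal/mol barrier at ωB97M-V/def2-TZVP//B3LYP-D3(BJ)/def2-SVP in the gas phase, in free energy (harmonic, 1 atm), above the separated molecules.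

The treatment of low modes after Grimme gives each vibration an entropy between that of a harmonic oscillator and that of a free rotor, the softer the vibration the closer to the rotor, and it leaves zero-point energy and enthalpy harmonic. With it I get a 34.6 kcal/mol barrier at ωB97M-V/def2-TZVP//B3LYP-D3(BJ)/def2-SVP in the gas phase, in free energy (low modes after Grimme, 1 atm), above the separated molecules.

Then the standard state. I note a 32.4 kcal/mol barrier at ωB97M-V/def2-TZVP//B3LYP-D3(BJ)/def2-SVP in the gas phase, in free energy (harmonic, 1 M), above the separated molecules. Beside it I note a 32.7 kcal/mol barrier at ωB97M-V/def2-TZVP//B3LYP-D3(BJ)/def2-SVP in the gas phase, in free energy (low modes after Grimme, 1 M), above the separated molecules.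

Now I keep the geometries and change the level. With the saddle point and the minima on both sides kept as optimised at B3LYP-D3(BJ)/def2-SVP, the barrier in electronic energy above the separated molecules in the gas phase comes to 12.0 kcal/mol at B3LYP-D3(BJ)/def2-SVP, 19.3 kcal/mol at M06-2X/def2-TZVP, 16.2 kcal/mol at ωB97X-D/def2-SVP, 21.0 kcal/mol at ωB97X-D/def2-TZVP and 19.6 kcal/mol at ωB97M-V/def2-TZVP.

I take the shifts one at a time. In electronic energy in the gas phase, the change from B3LYP-D3(BJ)/def2-SVP to M06-2X/def2-TZVP//B3LYP-D3(BJ)/def2-SVP raises the barrier, counted from the separated molecules, by 7.3 kcal/mol. Next in line, in electronic energy in the gas phase, the change from B3LYP-D3(BJ)/def2-SVP to ωB97X-D/def2-SVP//B3LYP-D3(BJ)/def2-SVP raises the barrier, counted from the separated molecules, by 4.2 kcal/mol. Then, in electronic energy in the gas phase, the change from B3LYP-D3(BJ)/def2-SVP to ωB97X-D/def2-TZVP//B3LYP-D3(BJ)/def2-SVP raises the barrier, counted from the separated molecules, by 9.0 kcal/mol.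

Where does the step lead? It ends with a -39.3 kcal/mol reaction energy at ωB97M-V/def2-TZVP//B3LYP-D3(BJ)/def2-SVP in the gas phase, in electronic energy, between the minima at the two ends of the path. The geometry's own level has a -37.6 kcal/mol reaction energy at B3LYP-D3(BJ)/def2-SVP in the gas phase, in electronic energy, between the minima at the two ends of the path. I also have a -41.4 kcal/mol reaction energy at ωB97M-V/def2-TZVP//B3LYP-D3(BJ)/def2-SVP in the gas phase, in electronic energy, between the separate, relaxed molecules of the two sides. The blind forecast of -28.0 kcal/mol for the reaction energy in electronic energy between the separate, relaxed molecules of the two sides at ωB97M-V/def2-TZVP//B3LYP-D3(BJ)/def2-SVP in the gas phase lies 13.4 kcal/mol over the calculated value.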